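`Br[c:3]1[cH:1][cH:7]o[cH:2]1.C[N:8]=[O:4]`

Two bonds have to be made here: C2-N8 forms and C7-O4 forms. Nothing is broken outright. The partners are the bromofuran `Br[c:3]1[cH:1][cH:7]o[cH:2]1` and the nitroso compound `C[N:8]=[O:4]`, and the adduct is `C[N:8]1[C@@H:2]2O[C@@H:7]([CH:1]=[C:3]2Br)[O:4]1`.

Read off the drawings, C2 and C7 are the two ring carbons next to the furan oxygen, and the bromine stands on C3, the neighbour of C2. The nitrogen N8, which carries the methyl group, goes to C2, the carbon beside the brominated one; O4 goes to C7. Inside the furan, C2-C3 drops to a single bond, C1-C7 drops to a single bond, and C3-C1 rises to a double bond. On the other partner, N8-O4 drops to a single bond. In the adduct the old furan oxygen bridges C2 and C7.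

At the saddle point the reacting atoms form a ring of six atoms, and the approach is exo. The saddle point and the minima on both sides were optimised at B3LYP-D3(BJ)/def2-SVP in the gas phase; each other level is a single point on those geometries.

What a chemist wants from such a result is a barrier height. A barrier always belongs to some level. How does this one answer when the level is changed? And what happens to the reaction energy?

A word on conventions: unless something else is named, an energy here is an electronic energy at B3LYP-D3(BJ)/def2-SVP in the gas phase, and a barrier is counted from the separated molecules.

The shifts come ahead of the heights. To begin with, going from B3LYP-D3(BJ)/def2-SVP to B3LYP/6-31G(d)//B3LYP-D3(BJ)/def2-SVP, in electronic energy in the gas phase, raises the barrier, counted from the separated molecules, by 5.2 kcal/mol. Next, going from B3LYP-D3(BJ)/def2-SVP to M06-2X/6-31G(d)//B3LYP-D3(BJ)/def2-SVP, in electronic energy in the gas phase, raises the barrier, counted from the separated molecules, by 5.2 kcal/mol. Then, going from B3LYP-D3(BJ)/def2-SVP to PBE0-D3(BJ)/def2-TZVP//B3LYP-D3(BJ)/def2-SVP, in electronic energy in the gas phase, moves the barrier, counted from the separated molecules, by 0.8 kcal/mol, which counts as about the same.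

Now the heights themselves: on the geometries optimised at B3LYP-D3(BJ)/def2-SVP, the saddle point's and those of the minima on both sides, the barrier in electronic energy above the separated molecules in the gas phase comes to 14.7 kcal/mol at B3LYP-D3(BJ)/def2-SVP, 19.9 kcal/mol at B3LYP/6-31G(d), 19.8 kcal/mol at M06-2X/6-31G(d) and 15.5 kcal/mol at PBE0-D3(BJ)/def2-TZVP.

The reaction energies take the same order of levels. The geometry's own level yields a reaction energy of -5.3 kcal/mol in electronic energy between the separate, relaxed molecules of the two sides at B3LYP-D3(BJ)/def2-SVP in the gas phase. The next entry is a reaction energy of -2.0 kcal/mol in electronic energy between the separate, relaxed molecules of the two sides at B3LYP/6-31G(d)//B3LYP-D3(BJ)/def2-SVP in the gas phase. After it stands a reaction energy of -12.1 kcal/mol in electronic energy between the separate, relaxed molecules of the two sides at M06-2X/6-31G(d)//B3LYP-D3(BJ)/def2-SVP in the gas phase. The closing entry is a reaction energy of -9.5 kcal/mol in electronic energy between the separate, relaxed molecules of the two sides at PBE0-D3(BJ)/def2-TZVP//B3LYP-D3(BJ)/def2-SVP in the gas phase.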